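Which bonds have to break in `C=[C:9]1[O:7][C:8](=O)[C@:5]1(C)CC#N>>C=[C:9]=[O:7].C[C:5](CC#N)=[C:8]=O`, and which bonds have to gain order?

The step drawn here, read from left to right, is a [2+2] cycloreversion of a 4-alkylidene beta-lactone to two ketenes.

Two bonds break, C5-C9 and C8-O7, and both of them belong to the ring of the reactant. Two further bonds stay in place and each rises to a double bond: C5-C8 and O7-C9. No bond forms between atoms that are unbonded in the reactant.

Now take the reactant atom by atom. It holds a four-membered ring, and walking around that ring you meet C5, C9, O7 and C8, with C8 joined back to C5. C9 bears a methylene group outside the ring, attached through a carbon-carbon double bond. O7 is the ring oxygen, bonded to C9 on one side and to C8 on the other. C8 is the carbonyl carbon of the lactone, and its doubly bonded oxygen stands outside the ring. C5 is the stereocentre of the molecule, with four different neighbours: C8, C9, a methyl group and a methylene that carries the cyano group.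

The two breaking bonds lie on opposite sides of the ring. Cutting them leaves C9 and O7 in one fragment, and C5 and C8 in the other. The methyl group, the cyano group and the methylene that carries it are drawn unchanged on both sides of the arrow.

The product side holds no ring. One product is the parent ketene, with O7 as its terminal oxygen on C9. In the other ketene, C8 keeps its carbonyl oxygen, while C5 bears the methyl group and the cyano-bearing methylene and is a stereocentre no longer.

B3LYP-D3(BJ)/def2-SVP, gas phase, for energies, geometries and harmonic frequencies alike; in this class one molecule passes through the saddle point, and both barriers count from the reactant at its lowest located minimum. Vibrations keep half a quantum each even at absolute zero: the zero-point energy; its change on the way to the saddle point goes into the barrier. This reaction's barrier: 48.6 kcal/mol in electronic energy, 45.8 kcal/mol with zero-point energy; the correction is -2.8 kcal/mol. Four in five of 55 counted reactions of the class show a correction from -3.1 kcal/mol to -2.6 kcal/mol, median -2.8 kcal/mol. What to try on a further reaction of the class: take off 2.8 kcal/mol, allow a margin of 0.3 kcal/mol; at least four cases in five stayed inside that. For this reaction the median correction gives 45.8 kcal/mol, the computed barrier 45.8 kcal/mol: a gap of 0.0 kcal/mol, inside the margin.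

How often such an estimate holds was counted on some computed cases of the class; for further cases it may hold less often.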